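`c1c[c:6]([S@@+:4]([CH2-:1])[CH2:3][CH3:2])ccn1>>c1c[c:6]([S:4][CH3:1])ccn1.[CH2:3]=[CH2:2]`

`F[C:6](F)(F)[S@+:4]([CH2-:1])[CH2:3][CH3:2]>>F[C:6](F)(F)[S:4][CH3:1].[CH2:3]=[CH2:2]`

As drawn, from left to right, either reaction is an alpha',beta elimination of a free sulfonium ylide over five centres, the ylide carbon taking the beta hydrogen, giving an alkene and a sulfide.

The reacting core is the same in the 4-pyridyl member and the trifluoromethyl member: a sulfonium centre S4 with the formal positive charge, a methylene carbon C1 on it with the formal negative charge, and an ethyl group bonded to S4 through C3, with C2 as its terminal methyl carbon. H2 is one of the hydrogens on C2. In each reaction the H2-C1 bond forms, the H2-C2 and C3-S4 bonds break, and C2-C3 rises to a double bond. The one group that is changed is the third substituent on S4. In the 4-pyridyl member it is a pyridine ring, joined to sulfur through C6, the ring carbon para to the ring nitrogen. In the trifluoromethyl member C6 is a carbon bearing three fluorines. The group sits directly on S4, an atom that loses a bond, and no drawn bond forms or breaks at C6. The products are ethene, from C2 and C3, and a neutral sulfide in which C1, now a methyl carbon holding the former H2, stays on S4: 4-pyridyl methyl sulfide from the one member, trifluoromethyl methyl sulfide from the other.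

No lower barrier is named where the two lie within 1.0 kcal/mol; one set of geometries, from B3LYP-D3(BJ)/def2-SVP, serves both kinds of energy, and the harmonic frequencies come from there too; the barriers are given at B3LYP-D3(BJ)/def2-SVP, in the gas phase, all of them; the two barriers have the same kind of zero: the reactant at its lowest located minimum; 298.15 K and 1 atm, ideal gas, are the conditions of the free energies.

In electronic energy, the 4-pyridyl member has a barrier of 11.2 kcal/mol and the trifluoromethyl member one of 13.3 kcal/mol, a gap of 2.1 kcal/mol with the 4-pyridyl member as the lower.

In free energy the calculation gives 9.4 kcal/mol for the 4-pyridyl member and 11.8 kcal/mol for the trifluoromethyl member: the two lie 2.4 kcal/mol apart, and the 4-pyridyl member has the lower barrier.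

Going from electronic energy to free energy, the barrier of the 4-pyridyl member moves by -1.8 kcal/mol, that of the trifluoromethyl member by -1.5 kcal/mol: the gap (the trifluoromethyl member's barrier less the 4-pyridyl member's) goes from +2.1 kcal/mol to +2.4 kcal/mol and so moves by 0.3 kcal/mol.

Among 40 counted pairs that 33 reactions of the class form, 2.1 kcal/mol is the median size of a barrier's move and 0.4 kcal/mol that of a gap's; eight of ten gaps move by 0.8 kcal/mol or less; counted over the 24 pairs whose gap is called in electronic energy: the same order in free energy in 21, the other order in none, too close to call in 3; this pair is among those counted.

Should a further pair of this class come up, the gap in electronic energy carries over to free energy as it is, within 0.8 kcal/mol in eight cases of ten; a single barrier is another matter: its median move, 2.1 kcal/mol, is at least twice the gap's, 0.4 kcal/mol; none of these numbers says how accurate the harmonic treatment is.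

For this pair the gap's move is 0.3 kcal/mol: within the 0.8 kcal/mol that covers eight cases of ten; and the order stands: the lower barrier is the 4-pyridyl member's in electronic energy and in free energy.

How often such an estimate holds was counted on some computed cases of the class; for further cases it may hold less often.

B3LYP-D3(BJ)/def2-SVP puts the electronic barriers too low: on the same geometries ωB97M-V/def2-TZVP gives 20.6 kcal/mol for the 4-pyridyl member and 21.9 kcal/mol for the trifluoromethyl member.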